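Notes to self on one cycloaddition step, forecast against calculation. What the forecaster could see: the two drawn structures, the list of bonds that change, the method and the medium, and the questions asked. What it could not see: any energy, any length, any bond order from the calculation.

The whole step is `Cl[C:9]1=[CH:4][CH:5]=[CH:1]C1.O=C[C:7](Br)=[CH2:6]>>O=C[C@:7]1(Br)[C@@:9]2(Cl)C[C@H:1]([CH:5]=[CH:4]2)[CH2:6]1`. To fix the names, partner A is `Cl[C:9]1=[CH:4][CH:5]=[CH:1]C1`, which bears C1, C4, C5 and C9, and partner B is `[CH2:6]=[C:7](Br)C=O`, which bears C6 and C7. Reading the drawing: C9 carries the chlorine, and C1 is the other end of the four-carbon chain C9, C4, C5, C1 inside a five-membered ring. In the other molecule C7 carries both the bromine and the aldehyde group, while C6 is a plain methylene end. Two bonds form, C9-C7 and C1-C6. In the drawn product `O=C[C@@:7]1(Br)[CH2:6][C@H:1]2[CH:5]=[CH:4][C@:9]1(Cl)C2` the only carbon-carbon double bond left lies between C4 and C5. The transition state asked about is the endo one, with the aldehyde carbonyl s-cis to the C7-C6 double bond and the reacting atoms in a ring of six atoms.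

Now the forecast. The forecaster reasoned that joining the two substituted carbons C9 and C7 would be costlier than joining the unsubstituted C1 to the unsubstituted C6. It therefore expected C1-C6 to be the shorter contact at the saddle point and C9-C7 to be the longer one. On the barrier, the forecaster argued that the halogens would weaken the polarisation of the pair a little, but that the aldehyde group would still make the two-carbon partner the electrophile. The forecaster concluded that the climb should be like that of an enal of this type adding to cyclopentadiene. The forecaster judged that both new bonds would still be long at the saddle point, so it expected an early transition state.

On to the calculation, geometry to begin with. I start with the contact between the two substituted carbons: the optimised saddle point has C9-C7 measuring 2.85 Å at the transition state. On this distance, the forecast of 2.52 Å for C9-C7 is 0.33 Å shorter than the calculated value. For reference, the finished bond appears as C9-C7 measuring 1.58 Å at the product end of the path.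

The contact between the two unsubstituted ends comes next, and here the saddle point has C1-C6 measuring 2.00 Å at the transition state. The forecast of 2.10 Å for C1-C6 is 0.10 Å longer than the calculated value and counts as a hit. At the other end the calculation gives C1-C6 measuring 1.56 Å at the product end of the path.

Lengths alone do not say how far a bond has come, so bond orders are needed. A convention before using them: by bond order is meant the Wiberg bond order in the IAO basis, by charge the IAO charge, at B3LYP-D3(BJ)/def2-SVP. For the two new bonds, C9-C7 stands at 12% of its change in bond order at the transition state, and C1-C6 stands at 49% of its change in bond order. Put into one figure, on average the two forming bonds stand at 31% of their change in bond order. As for where the saddle point lies along the path, the blind forecast that the transition state would be early holds: the saddle point is early.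

A few extras worth keeping for later. The old double bonds at the saddle point show up as C9-C4 with a bond order of 1.52 at the transition state, C5-C1 with a bond order of 1.38 and C7-C6 with a bond order of 1.40. The remaining bond of the six-atom ring is found as C4-C5 with a bond order of 1.34. Regarding the course of the path, the path runs in two stages through a single transition state, with no minimum between them. On electron flow between the two molecules, partner A has given up 0.21 e of charge at the transition state. On the frontier orbitals, the gap from the HOMO of partner B to the LUMO of partner A at B3LYP-D3(BJ)/def2-SVP, 6.6 eV, is larger than the gap from the HOMO of partner A to the LUMO of partner B at B3LYP-D3(BJ)/def2-SVP, 3.6 eV.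

Energies last. The convention for them: energies are given in electronic energy at PBE0-D3(BJ)/def2-TZVP//B3LYP-D3(BJ)/def2-SVP in the gas phase, unless something else is named, and a barrier is counted from the separated molecules. For the overall step the calculation arrives at a reaction energy in electronic energy between the separate, relaxed molecules of the two sides at PBE0-D3(BJ)/def2-TZVP//B3LYP-D3(BJ)/def2-SVP in the gas phase that comes to -31.3 kcal/mol. The climb to the saddle point comes out as a 4.7 kcal/mol barrier in electronic energy above the separated molecules at PBE0-D3(BJ)/def2-TZVP//B3LYP-D3(BJ)/def2-SVP in the gas phase. Against that number, the blind forecast of 14.0 kcal/mol for the barrier in electronic energy above the separated molecules at PBE0-D3(BJ)/def2-TZVP//B3LYP-D3(BJ)/def2-SVP in the gas phase lies 9.3 kcal/mol over the calculated value.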